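What sits on the reacting atoms in `C[C:3]([CH3:9])=[C:10](C)[CH-:7][N+:4]#[C:2]C#N>>C[C:3](=[CH2:9])/[C:10](C)=[CH:7]\[N:4]=[CH:2]\C#N`? C2 carries a cyano group and is bonded to N4, which bears the formal positive charge. C7, on the other side of N4, bears the formal negative charge and one hydrogen. C10 carries a methyl group and is double-bonded to C3. C3 in turn carries two carbons: a plain methyl group and C9, the methyl carbon that holds H9.

What has to change? H9 has to leave C9 and reach C2: the H9-C2 bond forms and the H9-C9 bond breaks. In the drawn product, C9-C3 rises to a double bond, C10-C7 rises to a double bond, C3-C10 drops to a single bond, and C2-N4 drops from a triple to a double bond. The step drawn here, read from left to right, is a [1,6] shift of hydrogen from a methyl group, cis to the dipole on the far carbon of the vinyl group, to the nitrile carbon of a C-vinyl nitrile ylide, giving a 2-azatriene.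

What stands behind any energy for this step? The saddle point and the minima on both sides were optimised at B3LYP-D3(BJ)/def2-SVP, and every other level here is a single point on those geometries. For the energies, unless something else is named, an energy here is an electronic energy at B3LYP-D3(BJ)/def2-SVP in the gas phase and a barrier is counted from the reactant at its lowest located minimum. Three things remain to be asked. How far does the barrier shift from level to level? How high is it at each level? And what separates the two ends of the step?

Take the shifts one level at a time, beginning with the level that keeps the basis set of the geometry. From B3LYP-D3(BJ)/def2-SVP to PBE0-D3(BJ)/def2-SVP//B3LYP-D3(BJ)/def2-SVP the barrier, counted from the reactant at its lowest located minimum, falls by 1.2 kcal/mol; both barriers are in electronic energy in the gas phase. Three further levels share one functional and differ in basis set, and each needs its own check. From B3LYP-D3(BJ)/def2-SVP to M06-2X/6-31G(d)//B3LYP-D3(BJ)/def2-SVP the barrier, counted from the reactant at its lowest located minimum, rises by 2.3 kcal/mol; both barriers are in electronic energy in the gas phase. From B3LYP-D3(BJ)/def2-SVP to M06-2X/6-311+G(d,p)//B3LYP-D3(BJ)/def2-SVP the barrier, counted from the reactant at its lowest located minimum, rises by 2.6 kcal/mol; both barriers are in electronic energy in the gas phase. From B3LYP-D3(BJ)/def2-SVP to M06-2X/def2-TZVP//B3LYP-D3(BJ)/def2-SVP the barrier, counted from the reactant at its lowest located minimum, rises by 3.6 kcal/mol; both barriers are in electronic energy in the gas phase.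

A shift leaves the height itself open, so what are the barriers? The level of the geometry has a barrier that comes to 13.9 kcal/mol in electronic energy above the reactant at its lowest located minimum at B3LYP-D3(BJ)/def2-SVP in the gas phase. The single point in the same basis set yields a barrier that comes to 12.7 kcal/mol in electronic energy above the reactant at its lowest located minimum at PBE0-D3(BJ)/def2-SVP//B3LYP-D3(BJ)/def2-SVP in the gas phase. Next in the same order stands a barrier that comes to 16.2 kcal/mol in electronic energy above the reactant at its lowest located minimum at M06-2X/6-31G(d)//B3LYP-D3(BJ)/def2-SVP in the gas phase. Then comes a barrier that comes to 16.5 kcal/mol in electronic energy above the reactant at its lowest located minimum at M06-2X/6-311+G(d,p)//B3LYP-D3(BJ)/def2-SVP in the gas phase. The last single point yields a barrier that comes to 17.5 kcal/mol in electronic energy above the reactant at its lowest located minimum at M06-2X/def2-TZVP//B3LYP-D3(BJ)/def2-SVP in the gas phase.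

What about the far side of the saddle point, where `C=C(C)/C(C)=C\N=C\C#N` lies? The level of the geometry has a reaction energy of -20.3 kcal/mol in electronic energy between the reactant and the product, each at its lowest located minimum at B3LYP-D3(BJ)/def2-SVP in the gas phase. The same order of single points begins with a reaction energy of -19.8 kcal/mol in electronic energy between the reactant and the product, each at its lowest located minimum at PBE0-D3(BJ)/def2-SVP//B3LYP-D3(BJ)/def2-SVP in the gas phase. Next stands a reaction energy of -23.7 kcal/mol in electronic energy between the reactant and the product, each at its lowest located minimum at M06-2X/6-31G(d)//B3LYP-D3(BJ)/def2-SVP in the gas phase. Then comes a reaction energy of -24.2 kcal/mol in electronic energy between the reactant and the product, each at its lowest located minimum at M06-2X/6-311+G(d,p)//B3LYP-D3(BJ)/def2-SVP in the gas phase. The last single point yields a reaction energy of -23.3 kcal/mol in electronic energy between the reactant and the product, each at its lowest located minimum at M06-2X/def2-TZVP//B3LYP-D3(BJ)/def2-SVP in the gas phase.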